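`C/[CH:7]=[CH:1]/[CH:8]=[CH:2]/Cl.CC(=O)OC[CH:5]=[O:3]>>CC(=O)OC[C@H:5]1[C@@H:7](C)[CH:1]=[CH:8][C@@H:2](Cl)[O:3]1`

`C/[CH:7]=[CH:1]/[CH:8]=[CH:2]/Cl.FC(F)[CH:5]=[O:3]>>C[C@H:7]1[CH:1]=[CH:8][C@@H:2](Cl)[O:3][C@H:5]1C(F)F`

Taken from left to right as drawn, each of the two reactions is a hetero-Diels-Alder reaction of a diene with a heterodienophile.

The single change between the two structures is the group on C5: the acetoxymethyl member carries an acetoxymethyl group there, the difluoromethyl member a difluoromethyl group. On the left-hand side of each reaction stand two separate molecules, a diene and an aldehyde. The diene is common to both members; its double bonds are C7-C1 and C8-C2, linked through C1-C8, with a methyl group on C7 and a chlorine atom on C2. The aldehyde has its double bond between C5 and O3. On the right-hand side of each reaction stands one molecule, with a six-membered ring of O3, C5, C7, C1, C8 and C2. Two bonds are new there: C7-C5 forms, and C2-O3 forms. C7-C1, C8-C2 and C5-O3 each drops to a single bond, and C1-C8 rises to a double bond. On both sides the changed group sits directly on C5, an atom whose bonds change; on the right-hand side, C5 is a ring atom next to O3 and C7. The acetoxymethyl member joins the group to C5 through its methylene carbon, the difluoromethyl member through the carbon that bears both fluorine atoms.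

At neither level is a structure relaxed again: reactants and products stand as optimised at B3LYP-D3(BJ)/def2-SVP; right-hand side less left-hand side, taken between the separate, relaxed molecules of the two sides: that is either member's reaction energy; a difference of 1.0 kcal/mol or less is too close to call; above that, the lower reaction energy is the more negative or less positive one; what is compared throughout is the electronic reaction energy in the gas phase.

Taken at B3LYP-D3(BJ)/def2-SVP, the reaction energy is -29.7 kcal/mol in the acetoxymethyl member's case and -33.9 kcal/mol in the difluoromethyl member's; the difference comes to 4.2 kcal/mol, and the lower value belongs to the difluoromethyl member.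

The acetoxymethyl member's reaction energy at B3LYP-D3(BJ)/def2-TZVP amounts to -20.8 kcal/mol, the difluoromethyl member's to -24.0 kcal/mol: a difference of 3.2 kcal/mol, and the difluoromethyl member lies lower.

Subtracting the acetoxymethyl member's reaction energy from the difluoromethyl member's gives the energy of a formal exchange: the difluoromethyl member's reaction forwards, the acetoxymethyl member's backwards.

As the level changes, the acetoxymethyl member's reaction energy shifts by +8.9 kcal/mol, the difluoromethyl member's by +9.9 kcal/mol; the difference between the two changes by 1.0 kcal/mol, from -4.2 kcal/mol to -3.2 kcal/mol.

For this class the count runs over 1,499 pairs, which draw on 1,358 reactions: signs aside, the median is 7.2 kcal/mol for a reaction energy's shift and 0.5 kcal/mol for a difference's change, and 1.1 kcal/mol bounds the change in eight pairs out of ten; a lower member is named at B3LYP-D3(BJ)/def2-SVP in 1,075 pairs; at B3LYP-D3(BJ)/def2-TZVP that member stays lower in 990, gives way in 3, and the call is too close in 82; the pairs counted for the class include this pair.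

If a further pair from the class is to be judged, no correction is applied: the difference at B3LYP-D3(BJ)/def2-SVP is taken over at B3LYP-D3(BJ)/def2-TZVP, and eight times out of ten that misses by 1.1 kcal/mol or less; the lower member stays the lower in 990 of 1,075 pairs that can be ranked; single reaction energies are shifted at least twice as much, 7.2 kcal/mol against 0.5 kcal/mol in the median; whether either level is right in itself, these counts do not say.

This pair: a change of 1.0 kcal/mol in the difference, within the 1.1 kcal/mol that covers eight pairs in ten; at B3LYP-D3(BJ)/def2-SVP as at B3LYP-D3(BJ)/def2-TZVP, the lower reaction energy belongs to the difluoromethyl member.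

How often such an estimate holds was counted on some computed cases of the class; for further cases it may hold less often.

On the same geometries the more reliable ωB97M-V/def2-TZVP gives reaction energies of -28.3 kcal/mol for the acetoxymethyl member and -32.3 kcal/mol for the difluoromethyl member.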